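The reactant `[O:1]=[C:9]1[CH:6]=[C:3](c2cccc(C(=O)C(F)(F)F)c2)[O:2][C:5]1=[O:7]` has a five-membered ring. In that ring, C3 bears an aryl ring with a trifluoroacetyl group and is joined to O2 and to C6, which carries a hydrogen. C9 holds the carbonyl oxygen O1, C5 holds the carbonyl oxygen O7, and C5 sits between C9 and O2. The step is drawn as `O=C(c1cccc([C:3]2=[CH:6][C:9](=[O:1])[C:5](=[O:7])[O:2]2)c1)C(F)(F)F>>O=C(c1cccc([C:3]([CH:6]=[C:9]=[O:1])=[O:2])c1)C(F)(F)F.[C-:5]#[O+:7]`. The step drawn here, read from left to right, is a loss of carbon monoxide from a furan-2,3-dione to an alpha-oxoketene. Two bonds break, O2-C5 and C5-C9, and C5 leaves with O7 as carbon monoxide. The atoms O2, C3, C6, C9 and O1 stay joined in one open chain. In that chain O2-C3 rises to a double bond, C6-C3 drops to a single bond and C9-C6 rises to a double bond.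

The forecaster reasoned that O2-C5 should give way first. It reasoned that stretching this bond would let O2 relax toward a carbonyl on C3 in conjugation with the aryl ring, and that C5 would be left as an acylium-like centre still attached to C9. The forecaster argued that breaking C5-C9 first would give a much worse charge pattern. It concluded that the step would pass through a single saddle with no intermediate, and so in one stage. The forecaster judged that the transition state would be central and would lean product-like in the carbon-oxygen coordinate and reactant-like in the carbon-carbon one. The forecaster reasoned that two sigma bonds would be sacrificed for the triple bond of carbon monoxide plus a ketene, and that this exchange would set the height of the barrier.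

For the energies along the path, barriers are counted from the minimum at the reactant end of the path; unless something else is named they are given in electronic energy, in the gas phase, at B3LYP-D3(BJ)/def2-SVP. For the bonds, bond orders are Wiberg bond orders in the IAO basis and charges are IAO charges. The two bonds to watch both end at C5. On O2-C5 and C5-C9, the calculation finds that at 2% of the stretch of the path in which the bonds change the electronic energy at B3LYP-D3(BJ)/def2-SVP in the gas phase is 5.5 kcal/mol above the minimum at the reactant end of the path, with O2-C5 at 1.49 Å (bond order 0.86), C5-C9 at 1.61 Å (0.84).

Where does the transition state lie? The transition state comes at 49% of the stretch of the path in which the bonds change. The blind forecast that the transition state would be central does not hold: judged by how far the bond changes have come at the transition state, 67% on average (under 40% early, over 60% late), the transition state is late; the per cent of the stretch says where it lies on the way, which is another measure.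

Do O2-C5 and C5-C9 change in one movement or in sequence? The blind forecast that O2-C5 would change before C5-C9 along the path holds: along the path O2-C5 changes before C5-C9. At the transition state, O2-C5 is further along than C5-C9. On the count of stages, the blind forecast that the path would run in one stage holds: the path has a single stage.

Looking again at C5, at 50% of the stretch of the path in which the bonds change the electronic energy at B3LYP-D3(BJ)/def2-SVP in the gas phase is 27.3 kcal/mol above the minimum at the reactant end of the path, with O2-C5 at 2.09 Å (bond order 0.24), C5-C9 at 2.07 Å (0.36). The point at 50% of that stretch is not the path's end: its energy stands 9.5 kcal/mol above the minimum at the product end of the path. The step has a 17.8 kcal/mol reaction energy in electronic energy between the minima at the two ends of the path at B3LYP-D3(BJ)/def2-SVP in the gas phase.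

How high is the barrier? The step carries a barrier in electronic energy above the minimum at the reactant end of the path at ωB97M-V/def2-TZVP//B3LYP-D3(BJ)/def2-SVP in the gas phase that comes to 27.2 kcal/mol. The path's own profile has a barrier in electronic energy above the minimum at the reactant end of the path at B3LYP-D3(BJ)/def2-SVP in the gas phase that comes to 27.3 kcal/mol. The blind forecast of 33.0 kcal/mol for the barrier in electronic energy above the minimum at the reactant end of the path at B3LYP-D3(BJ)/def2-SVP in the gas phase came out 5.7 kcal/mol too high.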